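Question: for the opening of the four-membered ring in `[H]/N=[C:5]1\[C-:3](C)[C@H:8](C)[N@@H+:7]1O` to give `[H]/N=[C:5](\[C:3](C)=[CH:8]/C)[NH:7]O`, how high is the barrier, how long is N7-C8 at the transition state, and where on the path does that transition state lie?

The forecaster could see the two drawn structures, the bonds that change, the method and the medium. It could see no energy, no distance and no frequency from the calculation.

The drawings themselves say this much. The ring holds four atoms: C5, C3, C8 and N7. C3 carries a formal negative charge and a methyl group. N7 carries a formal positive charge, a hydrogen and a hydroxyl group. C8 carries a methyl group and a hydrogen. N7-C8 breaks, and C3-C8 rises to a double bond. The product is an open chain with no formal charges, in which N7 stays attached to C5.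

The forecaster reasoned that the lone pair on C3 would push toward C8 while N7 would leave with the electron pair of the breaking bond. It thought that stretching a bond of a small ring should cost little energy. The forecaster argued, mistakenly, that the carbanion would already be aligned with the leaving nitrogen, so that no reorganisation should be needed; in fact the lone pair on C3 stands roughly perpendicular to the ring, and so to the N7-C8 bond. In the forecaster's view the charged, oxygen-bearing nitrogen should be an excellent leaving group. It reasoned that the cleavage would cancel a charge separation that should be costly to keep up in the gas phase. The forecaster concluded that the product should lie well below the reactant, that the transition state should therefore come early with N7-C8 only slightly stretched, and that the barrier should be small.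

Now the geometry. The calculation gives an N7-C8 distance of 1.54 Å at the reactant end of the path and an N7-C8 distance of 1.88 Å at the transition state. The saddle point has a single imaginary frequency of 489i cm-1, and the path runs in one stage. For the electronic side, bond orders are Wiberg bond orders in the IAO basis and charges are IAO charges, at B3LYP-D3(BJ)/def2-SVP. The calculation gives N7-C8 with a bond order of 0.56 at the transition state and C3-C8 with a bond order of 1.23. On the extent of cleavage, N7-C8 has made 37% of its change in bond order.

The question of height comes next, and here energies are given in electronic energy at ωB97M-V/def2-TZVP//B3LYP-D3(BJ)/def2-SVP in the gas phase, unless something else is named, and a barrier is counted from the minimum at the reactant end of the path. The calculation gives a 13.9 kcal/mol barrier in electronic energy above the minimum at the reactant end of the path at ωB97M-V/def2-TZVP//B3LYP-D3(BJ)/def2-SVP in the gas phase. For the whole step it gives a reaction energy of -41.3 kcal/mol in electronic energy between the minima at the two ends of the path at ωB97M-V/def2-TZVP//B3LYP-D3(BJ)/def2-SVP in the gas phase.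

The verdicts go guess by guess. On the height: the blind forecast of 7.0 kcal/mol for the barrier in electronic energy above the minimum at the reactant end of the path at ωB97M-V/def2-TZVP//B3LYP-D3(BJ)/def2-SVP in the gas phase came out 6.9 kcal/mol too low. On the breaking bond: the blind forecast of 1.90 Å for N7-C8 at the transition state came out 0.02 Å too long, which counts as a hit. On the position along the path: the blind forecast that the transition state would be early holds: this is an early transition state.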